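`[H]/[N:7]=[CH:6]\O[CH2:1][N:9](C=C)[CH3:5]`

Six atoms make up the ring in which the bonds change at the saddle point: C1, C6, N7, H5, C5 and N9. The labelled reaction is `[H]/[N:7]=[CH:6]\O[CH2:1][N:9](C=C)[CH3:5]>>C=C[N:9]=[CH2:5].O1[CH:6]([NH2:7])[CH2:1]1`. In the reactant `[H]/[N:7]=[CH:6]\O[CH2:1][N:9](C=C)[CH3:5]`, the methylene carbon C1 carries an oxygen on one side and the amine nitrogen N9 on the other. N9 also bears a vinyl group and the methyl carbon C5, to which H5 is attached. Across the oxygen stands the imine carbon C6, doubly bonded to N7.

Reading round the ring, two bonds form and two break. C6-C1 forms, and with the oxygen that already joins these two carbons it closes the three-membered ring of `[NH2:7][CH:6]1[CH2:1]O1`. N7-H5 forms, which turns the imine nitrogen into an amino group, and C6-N7 drops to a single bond. C1-N9 breaks, so the molecule divides into two fragments. H5-C5 breaks, and C5-N9 rises to a double bond in `C=CN=C`.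

The saddle point and the minima on both sides of it were optimised at B3LYP-D3(BJ)/def2-SVP in the gas phase; every other level enters as a single point on those structures. Two questions are then open. How high is the barrier of this step at the geometry's own level, and how does the energy of the product end compare with that of the reactant end? And by how much does each number differ when another level is applied to the same set of structures?

A convention is needed for the energies: unless something else is named, an energy here is an electronic energy at B3LYP-D3(BJ)/def2-SVP in the gas phase, and a barrier is counted from the minimum at the reactant end of the path. At the geometry's own level the calculation finds a barrier of 93.8 kcal/mol in electronic energy above the minimum at the reactant end of the path at B3LYP-D3(BJ)/def2-SVP in the gas phase. The accompanying value for the two ends is a reaction energy of 38.2 kcal/mol in electronic energy between the minima at the two ends of the path at B3LYP-D3(BJ)/def2-SVP in the gas phase.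

The next level in order of name yields a barrier of 94.8 kcal/mol in electronic energy above the minimum at the reactant end of the path at B3LYP/def2-SVP//B3LYP-D3(BJ)/def2-SVP in the gas phase. As for the shift, in electronic energy in the gas phase, the change from B3LYP-D3(BJ)/def2-SVP to B3LYP/def2-SVP//B3LYP-D3(BJ)/def2-SVP raises the barrier, counted from the minimum at the reactant end of the path, by 1.1 kcal/mol. For the two ends of the path this treatment has a reaction energy of 36.8 kcal/mol in electronic energy between the minima at the two ends of the path at B3LYP/def2-SVP//B3LYP-D3(BJ)/def2-SVP in the gas phase.

The remaining level differs in both its parts, and the computed result is a barrier of 99.4 kcal/mol in electronic energy above the minimum at the reactant end of the path at M06-2X/def2-TZVP//B3LYP-D3(BJ)/def2-SVP in the gas phase. Alongside it stands a reaction energy of 33.9 kcal/mol in electronic energy between the minima at the two ends of the path at M06-2X/def2-TZVP//B3LYP-D3(BJ)/def2-SVP in the gas phase. Set against the geometry's own level, in electronic energy in the gas phase, the change from B3LYP-D3(BJ)/def2-SVP to M06-2X/def2-TZVP//B3LYP-D3(BJ)/def2-SVP raises the barrier, counted from the minimum at the reactant end of the path, by 5.6 kcal/mol.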